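The bonds to be made in `CCC(=O)[N-:3][N+:9](C)=[CH2:6].N#CC[CH:1]=[CH2:5]>>CCC(=O)[N:3]1[N:9](C)[CH2:6][CH2:5][C@H:1]1CC#N` are C6-C5 and N3-C1, and no bond is broken. The step drawn here, read from left to right, is a 1,3-dipolar cycloaddition of an azomethine imine to an alkene. In the azomethine imine `[CH2:6]=[N+:9](C)[N-:3]C(=O)CC`, N3 carries the formal negative charge and a propanoyl group, while N9 carries the formal positive charge and a methyl group and is double-bonded to the methylene carbon C6. The alkene `[CH2:5]=[CH:1]CC#N` has C5 as its methylene end, and its other carbon, C1, bears one hydrogen and a cyanomethyl group. The new bond C6-C5 joins the methylene carbons of the two molecules, and the new bond N3-C1 joins the acylated nitrogen to the substituted alkene carbon. C6-N9 drops to a single bond, and C5-C1 drops to a single bond. The product `CCC(=O)[N:3]1[C@H:1](CC#N)[CH2:5][CH2:6][N:9]1C` carries no formal charge and contains a five-membered ring of N3, N9, C6, C5 and C1. C1 is drawn as a stereocentre with one defined configuration. The zero of every barrier is the separated molecules; the geometries are those optimised in the gas phase, and a solvent model enters by single-point energies on them; one level serves throughout, B3LYP-D3(BJ)/def2-SVP, and the energies are electronic. This step has a barrier of 4.7 kcal/mol in the gas phase and one of 7.4 kcal/mol in a conductor-like polarizable continuum model of acetonitrile: a change of +2.7 kcal/mol. With 221 steps of this class counted, this change of medium moves the barrier by +3.0 kcal/mol in the median; +1.4 kcal/mol to +5.1 kcal/mol covers eight of ten steps; this step, itself counted, lies within that span. As for a further step of this class, the class's rule gives that step's barrier in the conductor-like model of acetonitrile as the one in the gas phase plus 3.0 kcal/mol, plus or minus 2.1 kcal/mol, the span's greatest distance from the median; the margin takes up the spread of the shift: how near a continuum model comes to a real solvent is another matter; at 2.1 kcal/mol the margin is over half of the median's 3.0 kcal/mol: the rule says which way the barrier shifts rather than how far. Carried out on this step, the rule gives 4.7 kcal/mol plus 3.0 kcal/mol, that is 7.7 kcal/mol; in the conductor-like model of acetonitrile the calculation finds 7.4 kcal/mol; the gap, 0.3 kcal/mol, lies inside the margin; without the 3.0 kcal/mol of the rule the gap is 2.7 kcal/mol. This step's numbers are for its endo transition state.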